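What could be read off the drawing alone? The forecaster had the reactant `C/C(ON)=[C:2]1/[O:5][NH:6]1`, the product `CC(ON)=[C:2]=[NH+:6][O-:5]`, the list of bonds that change, and the method to be used. It had no energy, no distance and no bond order. In the reactant C2, O5 and N6 make a three-membered ring, and C2 also carries a double bond to the outside carbon that bears the methyl group and the aminooxy group. In the product the ring is gone: C2-O5 breaks, N6 is drawn with a positive formal charge and a double bond to C2, and O5 stays on N6 with a negative formal charge.

How did the reasoning go from there? The forecaster reasoned that a small ring with two heteroatoms and an outside double bond on a ring atom would sit at a raised energy. It thought that the ring bond from carbon to oxygen would be weak, and that the lone pair on nitrogen would make up at once for what C2 gives away. The forecaster concluded that the climb should therefore be an easy one. The forecaster assumed that the aminooxy group and the hydrogen on nitrogen would take no part. For the saddle point it expected a stretched carbon-oxygen contact with the electrons already rearranging, and it judged that the transition state would be central.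

What must be settled before anything else is whether the opening is one event or several, and the path has a single stage. The saddle point, where the reacting atoms form a ring of three atoms, has a single imaginary frequency of 760i cm-1.

How long is the breaking bond? The optimised path starts with a C2-O5 distance of 1.35 Å at the reactant end of the path and reaches a C2-O5 distance of 1.96 Å at the transition state. On that length, the forecast of 1.90 Å for C2-O5 is 0.06 Å shorter than the calculated value and counts as a hit.

A distance says nothing yet about the electrons, and for those a convention is needed: charges are IAO charges and bond orders are Wiberg bond orders in the IAO basis, at B3LYP-D3(BJ)/def2-SVP. The saddle point shows C2-O5 with a bond order of 0.45 at the transition state, beside N6-C2 with a bond order of 1.42 and N6-O5 with a bond order of 0.99. Where does the charge go? The calculation finds -0.29 e on O5 at the reactant end of the path and -0.50 e on O5 at the transition state. For the carbon the values are 0.19 e on C2 at the reactant end of the path and 0.14 e on C2 at the transition state. How far along is the bond by its own scale? In the computed bond orders, C2-O5 has made 85% of its change in bond order. Regarding the place of the saddle point on the path, the blind forecast that the transition state would be central does not hold: the transition state is late.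

Only the energies remain, and they need their frame: what follows is electronic energy at M06-2X/def2-TZVP on geometries from B3LYP-D3(BJ)/def2-SVP in the gas phase wherever nothing else is named, with each barrier counted from the minimum at the reactant end of the path. What separates the two ends? Computed between them is a reaction energy in electronic energy between the minima at the two ends of the path at M06-2X/def2-TZVP//B3LYP-D3(BJ)/def2-SVP in the gas phase that comes to 7.7 kcal/mol. Does the height of the climb depend on the method? On the geometry level itself the step has a barrier of 45.0 kcal/mol in electronic energy above the minimum at the reactant end of the path at B3LYP-D3(BJ)/def2-SVP in the gas phase. A second functional gives a barrier of 47.9 kcal/mol in electronic energy above the minimum at the reactant end of the path at ωB97M-V/def2-TZVP//B3LYP-D3(BJ)/def2-SVP in the gas phase. The value to be judged is a barrier of 51.8 kcal/mol in electronic energy above the minimum at the reactant end of the path at M06-2X/def2-TZVP//B3LYP-D3(BJ)/def2-SVP in the gas phase. The blind forecast of 17.0 kcal/mol for the barrier in electronic energy above the minimum at the reactant end of the path at M06-2X/def2-TZVP//B3LYP-D3(BJ)/def2-SVP in the gas phase lies 34.8 kcal/mol under the calculated value.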